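Which bonds have to be made and broken when `CS[C:9](=[S:5])[O:4][CH2:1][CH2:3]c1ccco1>>CS[C:9]([SH:5])=[O:4].c1coc([CH:3]=[CH2:1])c1` runs from left to right?

The step drawn here, read from left to right, is a Chugaev elimination.

Let us start with the list. H3-S5 is the one bond to make, and H3-C3 and C1-O4 are the two to break. Both of the broken bonds belong to the two-carbon chain of the reactant, and the new bond belongs to its sulfur end, so it helps to walk along that molecule slowly.

The reactant, `CS[C:9](=[S:5])[O:4][CH2:1][CH2:3]c1ccco1`, is a xanthate. Its central carbon, C9, carries three things: S5 as a doubly bonded sulfur, a methylthio group, and O4 by a single bond. O4 leads on to C1, a methylene carbon, and C1 is joined to C3, a second methylene carbon. C3 bears H3, one further hydrogen, and the furan ring. That ring has five atoms, one of them oxygen, and it is attached through the carbon next to its oxygen. S5 bears nothing but its bond to C9.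

H3 therefore passes from C3 to S5, and O4 parts from C1. At the saddle point the reacting atoms form a ring of six atoms: H3, S5, C9, O4, C1 and C3.

Now the right-hand side, which is two molecules. In `[CH2:1]=[CH:3]c1ccco1`, C3-C1 rises to a double bond, giving a vinyl group on the furan ring. In `CS[C:9](=[O:4])[SH:5]`, O4-C9 rises to a double bond and C9-S5 drops to a single bond, with S5 now bearing the former H3 and the methylthio group still on C9.

On geometries from B3LYP-D3(BJ)/def2-SVP throughout: electronic energies in the gas phase, with barriers from the reactant at its lowest located minimum.

At B3LYP/def2-SVP this step's barrier is 40.4 kcal/mol, at B3LYP-D3(BJ)/def2-SVP 39.8 kcal/mol: a move by -0.6 kcal/mol.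

Over 94 steps of the class, computed alike, that change has a median of -0.5 kcal/mol; its middle eight tenths run from -1.6 kcal/mol to +0.8 kcal/mol: this step lies inside that span.

A small median move, -0.5 kcal/mol: what counts on a next step of this class computed alike is the allowance, 1.3 kcal/mol around the barrier at B3LYP/def2-SVP with the median added: it held in eight of ten or more of these steps.

For this step too the sum came within the allowance: 39.9 kcal/mol, 0.1 kcal/mol from its barrier at B3LYP-D3(BJ)/def2-SVP; without the median added the miss is 0.6 kcal/mol; this step is itself among the 94 steps counted.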